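On the ring of `CC(C)[C@@:7]1(C)[CH2:8][O:6][O:5][O:9]1`, C7 carries a methyl group and an isopropyl group, and its neighbour C8 is a methylene with two hydrogens. The reaction as drawn is `CC(C)[C@:7]1(C)[O:9][O:5][O:6][CH2:8]1>>[O+:6]([O-:5])=[CH2:8].CC(C)[C:7](C)=[O:9]`. As drawn, from left to right, this step is a cycloreversion of a primary ozonide to a carbonyl oxide and a carbonyl compound. The five-membered ring runs from C7 through O9, O5 and O6 to C8, a chain of three oxygens closed by a carbon-carbon bond. Two ring bonds break: C8-C7 and O5-O9. The ring opens into two molecules. C8-O6 rises to a double bond in the carbonyl oxide `[CH2:8]=[O+:6][O-:5]`, where O6 now bears a positive charge and O5, left with one bond, a negative charge. O9-C7 rises to a double bond in the ketone `C[C:7](=[O:9])C(C)C`, with C7 as its carbonyl carbon. On geometries from B3LYP-D3(BJ)/def2-SVP throughout: electronic energies in the gas phase, with barriers from the reactant at its lowest located minimum. Between M06-2X/def2-TZVP and ωB97M-V/def2-TZVP this step's barrier moves by -1.5 kcal/mol: from 29.9 kcal/mol to 28.4 kcal/mol. Among the 31 steps of its class computed alike the median move is -1.4 kcal/mol; between -1.8 kcal/mol and -1.3 kcal/mol lie eight of ten: this step lies inside that span. The barrier at ωB97M-V/def2-TZVP of a next step computed alike is estimated by its barrier at M06-2X/def2-TZVP with the class's median added, give or take 0.4 kcal/mol: it held in eight of ten or more of these steps. With nothing added this step's barriers at M06-2X/def2-TZVP and at ωB97M-V/def2-TZVP lie 1.5 kcal/mol apart; adding the median gives 28.5 kcal/mol and leaves 0.1 kcal/mol: within the allowance. This step belongs to the 31 steps counted. ωB97M-V/def2-TZVP puts the barriers of this class too high, and here B3LYP-D3(BJ)/def2-SVP happens to be the better guide: in the gas phase it gives this step an electronic barrier of 18.8 kcal/mol above the reactant at its lowest located minimum.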